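`C[BH-:5](C)[N+:9](c1cccc(Cl)c1)=[CH2:4]>>C[B:5](C)[N:9](c1cccc(Cl)c1)[CH3:4]`

`CC(C)C[N+:9]([BH-:5](C)C)=[CH2:4]>>CC(C)C[N:9]([B:5](C)C)[CH3:4]`

Read from left to right, both reactions drawn here are of one class: each is a hydride shift from boron to carbon in the Lewis adduct of a borane and an imine.

The single change between the two structures is the group on N9: the 3-chlorophenyl member carries a benzene ring with a chlorine atom meta to N9, and the isobutyl member carries a branched four-carbon chain bound through its methylene carbon. Every other atom is common to both. Each reactant has a four-coordinate boron, B5, with a formal negative charge; B5 bears two methyl groups and the hydrogen H5 and is bonded to N9. N9 has a formal positive charge and a double bond to the methylene carbon C4. In both reactions H5-C4 forms and B5-H5 breaks. C4-N9 drops to a single bond, and B5-N9 is drawn as a single bond on both sides. The varied group is bonded directly to N9, the atom that links C4 and B5 and that keeps its three neighbours in the shift. Each product is neutral, with C4 now a methyl group and B5 three-coordinate. The product of the 3-chlorophenyl member holds a methyl, a dimethylboryl and a 3-chlorophenyl group on N9; that of the isobutyl member holds a methyl, a dimethylboryl and an isobutyl group.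

Both levels use one set of geometries, optimised at B3LYP-D3(BJ)/def2-SVP; the barriers are given in electronic energy, in the gas phase; gaps of 1.0 kcal/mol or less are left uncalled; both members' barriers are counted from the reactant at its lowest located minimum.

At B3LYP-D3(BJ)/def2-SVP the barrier is 24.6 kcal/mol for the 3-chlorophenyl member and 28.0 kcal/mol for the isobutyl member: the 3-chlorophenyl member has the lower barrier, by 3.4 kcal/mol.

At B3LYP-D3(BJ)/def2-TZVP, the 3-chlorophenyl member has a barrier of 24.9 kcal/mol and the isobutyl member one of 28.5 kcal/mol; between the two lies a gap of 3.6 kcal/mol, the 3-chlorophenyl member being the lower.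

The change from B3LYP-D3(BJ)/def2-SVP to B3LYP-D3(BJ)/def2-TZVP moves the 3-chlorophenyl member's barrier by +0.3 kcal/mol and the isobutyl member's by +0.5 kcal/mol; the gap between the two, counted as the isobutyl member's barrier less the 3-chlorophenyl member's, changes from +3.4 kcal/mol to +3.6 kcal/mol, by 0.2 kcal/mol.

Over 115 counted pairs, made of 80 reactions of this class, a gap moves by 0.3 kcal/mol in the median where a barrier moves by 0.3 kcal/mol (sizes alone), and by 0.6 kcal/mol or less in eight pairs of ten; where the gap is called at B3LYP-D3(BJ)/def2-SVP, in 75 pairs, the order holds at B3LYP-D3(BJ)/def2-TZVP in 72, turns in none and is too close to call in 3; this pair is one of those counted.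

If a further pair of this class is in question, take the gap at B3LYP-D3(BJ)/def2-SVP as the estimate of the gap at B3LYP-D3(BJ)/def2-TZVP, usually to within 0.6 kcal/mol; a single barrier moves no further here than a gap: 0.3 kcal/mol in the median against 0.3 kcal/mol; the 0.6 kcal/mol comes from the spread of the gaps' moves and says nothing of the error of either level.

This pair's gap moves by 0.2 kcal/mol, within the allowance of 0.6 kcal/mol; the order of the two holds, with the 3-chlorophenyl member the lower at B3LYP-D3(BJ)/def2-SVP as at B3LYP-D3(BJ)/def2-TZVP.

How often such an estimate holds was counted on some computed cases of the class; for further cases it may hold less often.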